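We write on the board `[H]/N=c1\oc2c(OC)cccc2cc1C(=O)N[C@H](CC)C[OH:5].Cn1cc[n+:9]([C:4](C)=O)c1.CC(C)C(=O)[O-:2]>>[H]/N=c1\oc2c(OC)cccc2cc1C(=O)N[C@H](CC)C[O:5][C:4](C)=O.CC(C)C(=O)[OH:2].Cn1cc[n:9]c1`: here O5-C4 and H5-O2 form, and C4-N9 and O5-H5 break. In kind, the step is an acyl transfer from an acyl imidazolium ion to an alcohol, with a carboxylate taking the proton. Let us look at what stands on those atoms. C4 carries a methyl group and a carbonyl oxygen, and it is bonded to N9 of the imidazolium ring, where the formal positive charge is drawn. The other ring nitrogen bears a methyl group. O5 is the hydroxyl oxygen of the substrate, on a methylene group joined to the carbon with the ethyl group and the amide nitrogen. H5 is bonded to O5 in the substrate and to O2 in the product. O2 is an oxygen of the isobutyrate, drawn with the formal negative charge. In the products, the ring of N9 is neutral and C4 is bonded to O5.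

Before we go on, GFN2-xTB provided the Wiberg bond orders. Now our questions. How long are O5-C4 and C4-N9 at the saddle point? Where does H5 stand between O5 and O2? What bond orders do these contacts have there?

For the bonds that break, we note C4-N9 measuring 1.45 Å at the start of the path and an O5-H5 distance of 1.00 Å at the path's reactant end. For the bonds that form, we note O5-C4 of length 1.35 Å at the path's product end and an H5-O2 distance of 0.99 Å at the path's product end. Between these two pictures, the saddle point shows lengths of 2.06 Å for O5-C4 and 1.17 Å for H5-O2 and 1.49 Å for C4-N9 and 1.24 Å for O5-H5 at the saddle.

Let us take the bond orders around H5 and then those around C4. Around H5 we find H5-O2 with a bond order of 0.47 and O5-H5 with a bond order of 0.37. Around C4 we find O5-C4 with a bond order of 0.26 and C4-N9 with a bond order of 0.88.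

We come now to the energies. Energies are gas-phase electronic energy, counted from the starting minimum; in that minimum the molecules lie together as a single complex. Both geometries and energies were computed with a neural network potential named OrbMol v2. The potential was built to copy ωB97M-V with def2-TZVPD. A small network taught on like steps at the potential's target DFT level adjusted the electronic energies and left the geometries unchanged. How high does the barrier lie? The computation returns a 14.9 kcal/mol barrier. And where does the step finish? The step comes out with a reaction energy of -15.1 kcal/mol from start to end of the path, where the products stay together as one complex. One conformer and arrangement of the partners was followed, and a lower one may exist. Zero-point energy is missing from the electronic energies, and a hydrogen moves in this step. The drawing leaves out a hydrogen bond from the former H5 to N9, present at the end. A hydrogen bond that is not drawn joins a hydrogen on nitrogen of the substrate that stays on its atom to O2 at the start. The path ends with the imidazole off the carbon, and a shallow adduct in between cannot be ruled out at the reference level.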